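`C[C:7]([CH:8]=[CH2:6])=[CH2:4].C1CC[C:3](=[S:2])C1`

Which bonds have to be made and broken, C4-C3 and C6-S2 among them, as you read `C[C:7]([CH:8]=[CH2:6])=[CH2:4].C1CC[C:3](=[S:2])C1>>C[C:7]1=[CH:8][CH2:6][S:2][C:3]2(CCCC2)[CH2:4]1`? As drawn, from left to right, this step is a hetero-Diels-Alder reaction of a diene with a thiocarbonyl compound. Start on the left. The diene `[CH2:6]=[CH:8][C:7](=[CH2:4])C` is isoprene, a chain of four carbons, C4, C7, C8 and C6, with its double bonds at C4-C7 and C8-C6. Its partner `[S:2]=[C:3]1CCCC1` is cyclopentanethione, a five-membered carbon ring with one thiocarbonyl group. In that group, C3 is double-bonded to S2. And on the right? The product `C[C:7]1=[CH:8][CH2:6][S:2][C:3]2(CCCC2)[CH2:4]1` is one molecule, with a six-membered ring holding one sulfur atom and a five-membered carbon ring that shares one carbon with it. Which bonds are new? C4-C3 forms, joining one methylene end of the diene to the thiocarbonyl carbon, and C6-S2 forms, joining the other methylene end to sulfur. What is gone? You will find no bond broken outright on the drawing, but three double bonds are lost: C3-S2 drops to a single bond, C4-C7 drops to a single bond, and C8-C6 drops to a single bond. C7-C8 rises to a double bond. What sits at the reacting atoms? C7 carries a methyl group, C3 carries two methylene carbons of its ring, and C4 and C6 are plain methylene ends. Both reaction energies are taken between the separate, relaxed molecules of the two sides, the reactant side's energy being taken off the product side's; the class is one in which two molecules become one; energies, geometries and harmonic frequencies alike come from B3LYP-D3(BJ)/def2-SVP, gas phase; ideal gases, 1 atm for each species, 298.15 K: so the free energies are defined; the entropy term is the step's change of entropy times minus the temperature, and entropy that is lost gives that term a plus sign. This step's reaction energy is -37.7 kcal/mol in electronic energy and -20.0 kcal/mol in free energy: a correction of +17.7 kcal/mol. The entropy term alone comes to +14.5 kcal/mol: the product is one molecule where two moved and turned freely, and that motion is now vibration; the remaining +3.2 kcal/mol of the correction comes from zero-point energy and thermal enthalpy. Over 30,148 computed steps of every class in which two molecules become one (up to 28 non-hydrogen atoms), the correction has a median of +18.1 kcal/mol, and four in five lie between +16.0 kcal/mol and +19.8 kcal/mol; where no class is known, the rule by the count of molecules serves: add 18.1 kcal/mol to the electronic reaction energy and keep a margin of 2.1 kcal/mol. The margin is too narrow for some kinds of joining, though, whose correction is only about 15 kcal/mol. In this class by itself 160 steps are counted: a median correction of +17.9 kcal/mol, with four in five from +16.9 kcal/mol to +18.9 kcal/mol; this step lies inside that range. On a further step of the class the estimate of the reaction energy in free energy is its electronic reaction energy plus 17.9 kcal/mol, with a margin of 1.0 kcal/mol, that range's farthest reach from its median, which covers at least four in five of the counted steps; the two margins come from how far the corrections scatter; the error of the level itself is in neither. On this step, by the count of molecules alone, -37.7 kcal/mol plus 18.1 kcal/mol gives -19.6 kcal/mol, which lies 0.4 kcal/mol from the computed -20.0 kcal/mol: inside the count's margin of 2.1 kcal/mol. The class's rule on this step: -37.7 kcal/mol plus 17.9 kcal/mol gives -19.8 kcal/mol, which lies 0.2 kcal/mol from the computed -20.0 kcal/mol, inside the class's margin of 1.0 kcal/mol; the nearer estimate is the class's.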